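The forecaster had the drawn reaction, the list of bonds that change, the level and the medium, and it had no number from the calculation. It could see atoms and connections, and it could see no energy, no length and no charge.

The reaction as drawn is `[BH3-:9][NH3+:5].CC(=O)N(C)[C@@H](C)[CH:4]=[O:7]>>[BH2:9][NH2:5].CC(=O)N(C)[C@@H](C)[CH2:4][OH:7]`. As drawn, from left to right, this step is a transfer of two hydrogens from an amine borane to a carbonyl group. In the drawing, partner A is `[BH3-:9][NH3+:5]`, which bears H9, H5, N5 and B9, and partner B is `CC(=O)N(C)[C@@H](C)[CH:4]=[O:7]`, which bears C4 and O7.

Start with what anyone can read off these structures. In partner A, B9 and N5 are joined, and each carries three hydrogens, with H9 among those on boron and H5 among those on nitrogen. Boron is drawn with a formal minus charge and nitrogen with a formal plus charge, and both charges are gone on the product side. In partner B, C4 is the aldehyde carbon, double-bonded to O7. C4 is attached to a stereocentre that carries a methyl group and an amide nitrogen, and that nitrogen bears a methyl group and an acetyl group. Comparing the two sides of the drawing, H9 moves from B9 to C4 and H5 moves from N5 to O7. So two bonds form, H5-O7 and H9-C4, and two break, H5-N5 and B9-H9, while C4-O7 drops to a single bond.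

The forecaster pictured both hydrogens moving in one coupled event through a cyclic arrangement of atoms. It thought the hydrogen on boron would travel ahead of the one on nitrogen because that boron-hydrogen bond would be weak and polarised toward hydrogen. The forecaster expected the proton to trail, waiting until the oxygen had gained negative charge. It expected B9-H9 to be noticeably stretched at the transition state but only partly broken, and it expected H5-O7 to remain long. For the barrier, the forecaster reasoned that the climb from the complex should stay in check, since charge separation would be relieved as the reaction moved on. The forecaster concluded that a transition state with one transfer partly advanced and the other only beginning would be central.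

Now to the calculation. Unless something else is named, an energy here is an electronic energy at ωB97M-V/def2-TZVP on geometries from B3LYP-D3(BJ)/def2-SVP in the gas phase, and a barrier is counted from the complex of the two partners. The saddle point between the two minima has a single imaginary frequency of 575i cm-1.

How high is the climb? In the calculation, with the saddle point and the minima on both sides kept as optimised at B3LYP-D3(BJ)/def2-SVP, the barrier in electronic energy above the complex of the two partners in the gas phase comes to 9.9 kcal/mol at B3LYP-D3(BJ)/def2-SVP, 11.5 kcal/mol at M06-2X/6-311+G(d,p), 11.8 kcal/mol at M06-2X/def2-TZVP, 13.6 kcal/mol at ωB97X-D/def2-TZVP and 14.0 kcal/mol at ωB97M-V/def2-TZVP. The blind forecast of 22.0 kcal/mol for the barrier in electronic energy above the complex of the two partners at ωB97M-V/def2-TZVP//B3LYP-D3(BJ)/def2-SVP in the gas phase lies 8.0 kcal/mol over the calculated value.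

Past the saddle point, the path ends with a reaction energy of -21.3 kcal/mol in electronic energy between the minima at the two ends of the path at ωB97M-V/def2-TZVP//B3LYP-D3(BJ)/def2-SVP in the gas phase.

Getting both partners into shape for the saddle point has a price: the electronic distortion energy of partner A at B3LYP-D3(BJ)/def2-SVP in the gas phase, 20.4 kcal/mol, and that of partner B, 19.6 kcal/mol, are about the same. Set against that stands an electronic interaction energy of -46.2 kcal/mol between the two distorted partners at the transition state at B3LYP-D3(BJ)/def2-SVP in the gas phase. On the frontier orbitals, the gap from the HOMO of partner A to the LUMO of partner B at B3LYP-D3(BJ)/def2-SVP, 6.4 eV, is smaller than the gap from the HOMO of partner B to the LUMO of partner A at B3LYP-D3(BJ)/def2-SVP, 6.7 eV.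

Next comes the geometry of the saddle point, one bond at a time. The optimised structure has H5-O7 measuring 1.42 Å at the transition state. The forecast of 1.45 Å for H5-O7 is 0.03 Å longer than the calculated value and counts as a hit.

On the nitrogen side of H5, the path goes from H5-N5 measuring 1.02 Å at the reactant end of the path to H5-N5 measuring 1.13 Å at the transition state.

Turning to the hydrogen on boron, the path goes from B9-H9 measuring 1.23 Å at the reactant end of the path to B9-H9 measuring 1.39 Å at the transition state. The forecast of 1.35 Å for B9-H9 is 0.04 Å shorter than the calculated value and counts as a hit.

On the carbon side of H9, the calculation has H9-C4 measuring 1.35 Å, and then H9-C4 measuring 1.11 Å at the product end of the path.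

Lengths alone leave open how far each bond has come, and for that the text turns to bond orders and charges. By bond order is meant the Wiberg bond order in the IAO basis, by charge the IAO charge, at B3LYP-D3(BJ)/def2-SVP. Across the two molecules, partner A has given up 0.30 e of charge at the transition state, and partner B has taken up 0.30 e of charge at the transition state.

The two bonds to H5 stand at H5-O7 with a bond order of 0.26 at the transition state and H5-N5 with a bond order of 0.63. The two bonds to H9 stand at H9-C4 with a bond order of 0.47 and B9-H9 with a bond order of 0.47. Between the heavier atoms, the structure has C4-O7 with a bond order of 1.37 and B9-N5 with a bond order of 0.93.

Measured as progress, H5-O7 has covered 30% of the way to its product bond order, and H5-N5 has covered 30% of the way to its product bond order. On the other hydrogen, H9-C4 has covered 49% of the way to its product bond order, and B9-H9 has covered 51% of the way to its product bond order. Over the whole set, the four forming and breaking bonds have made 40% of their change in bond order on average. The blind forecast that the transition state would be central holds: the transition state is central.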